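I look at the drawing: `C1(CCCCC1)O/N=C/[C@@]12[C:5]3[C@]([C@H]4[C@H](C1)[C@H](C)CC4)(C=O)C[C@@H]2C=C3C(C)C.C(OC)([CH:6]=[CH2:3])=O>>C1[C@@H]2[C@H](C)CC[C@H]2[C@]2(C[C@H]3[C@]1(/C=N/OC1CCCCC1)[C@:5]2([CH2:3][CH:6]C(=O)OC)C(=C3)C(C)C)C=O`. C5 carries no hydrogen and has three carbon neighbours. One neighbour is a ring alkene carbon that bears the isopropyl group. The second bears the formyl group. The third bears the oxime ether arm, with its cyclohexyl group on oxygen. On the other partner, C3 is the methylene end of the alkene. C6 carries one hydrogen and the ester group. The drawing shows an attack of a carbon radical on an alkene that carries an acceptor group.

Now the bonds. One bond forms: C5-C3. C3-C6 drops to a single bond. In the product, C6 has the open valence, right beside the ester group, and C5 has four carbon neighbours. I count no bond that breaks.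

Four questions are open. How far apart are C5 and C3 at the saddle point? How much has C3-C6 stretched there? How high does the barrier lie? Where does the step finish? I take them one at a time.

I begin with C5-C3. The computed structure has C5-C3 at 2.42 Å at the transition state, against C5-C3 at 1.54 Å at the product end of the path. For C3-C6 I line up three pictures: C3-C6 at 1.33 Å in the path's first minimum, C3-C6 at 1.35 Å at the saddle, C3-C6 at 1.48 Å at the product end.

Now for the energies: barriers start from the two partners' complex, as gas-phase free energy (1 atm, 298 K, low modes treated after Grimme). The origin of the energies and coordinates is a neural network potential named OrbMol v2. How high is the step? The calculation arrives at a barrier that comes to 3.5 kcal/mol. And where does the step finish? Its balance is a reaction energy that comes to -29.7 kcal/mol between the minima at either end. One arrangement and conformer of the partners was followed, and a lower one may exist. The potential aims to copy ωB97M-V with def2-TZVPD.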